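`C[C@@:5]12CC[C@@H:3]([CH:1]=[N:7]1)[N:6]=[N:9]2>>C[C:5]1=[N:7][CH:1]=[CH:3]CC1.[N:6]#[N:9]`

`CNC(=O)[C@@H]1C[C@H:3]2[CH:1]=[N:7][C@:5]1(C)[N:9]=[N:6]2>>CNC(=O)[C@@H]1C[CH:3]=[CH:1][N:7]=[C:5]1C.[N:6]#[N:9]`

Each of the two reactions drawn here, read from left to right, is a retro-Diels-Alder loss of dinitrogen from the bridged adduct of an azine and an alkene or allene.

The same in both: a bicyclic core with two bridgehead carbons, C5 and C3, joined by three bridges. One bridge is the nitrogen pair N9-N6, drawn with a double bond, with N9 on C5 and N6 on C3. Another is the carbon-nitrogen unit C1-N7, also drawn double, with N7 on C5 and C1 on C3. The third is a chain of two carbons. C5 carries a methyl group in both molecules.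

Two bonds break, C5-N9 and N6-C3, and no new pair of atoms gets joined. N9-N6 rises to a triple bond and leaves as dinitrogen. C5-N7 and C3-C1 each rise to a double bond, and C1-N7 drops to a single bond. The other product is a six-membered ring of C5, N7, C1, C3 and the two chain carbons.

In the hydrogen member, both chain carbons are methylene groups. In the methylcarbamoyl member, the chain carbon bonded to C5 carries a methylcarbamoyl group in place of one hydrogen. That carbon is next to C5, which loses its bond to N9, and it is itself no reacting atom. The group stays on that carbon in the ring product.

Either member's barrier starts from the reactant at its lowest located minimum; at 1.0 kcal/mol or less a gap counts as too close to call; the geometries come from the gas phase for both media; all barriers here are electronic energies from one level, B3LYP-D3(BJ)/def2-SVP.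

The hydrogen member comes to a barrier of 7.1 kcal/mol in the gas phase, the methylcarbamoyl member to one of 8.4 kcal/mol; the gap is 1.3 kcal/mol, and the lower barrier is the hydrogen member's.

In a conductor-like polarizable continuum model of acetonitrile, the hydrogen member has a barrier of 8.9 kcal/mol and the methylcarbamoyl member one of 9.7 kcal/mol, a gap of 0.8 kcal/mol: too close to call.

With the change of medium the hydrogen member's barrier moves by +1.8 kcal/mol and the methylcarbamoyl member's by +1.3 kcal/mol; taken as the methylcarbamoyl member's barrier less the hydrogen member's, the gap is +1.3 kcal/mol in the gas phase and +0.8 kcal/mol in the conductor-like model of acetonitrile, a move of 0.5 kcal/mol.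

Across 416 counted pairs of 385 reactions in this class, a barrier's move has a median size of 1.7 kcal/mol, a gap's move one of 0.1 kcal/mol, and eight of ten gaps move by no more than 0.3 kcal/mol; the order that is called in the gas phase, in 71 pairs, stands in the conductor-like model of acetonitrile in 44, is turned round in none and is too close to call in 27; this pair is one of those counted.

Where a further pair of the class comes in, carry the gap over from the gas phase to the conductor-like model of acetonitrile unchanged and allow 0.3 kcal/mol, which covers eight cases of ten; against a gap's 0.1 kcal/mol, a barrier's own median move is 1.7 kcal/mol: twice as much or more; what is counted is what the change of medium does to a pair's gap, not the error of the continuum model.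

This pair's own move of the gap, 0.5 kcal/mol, lies beyond the 0.3 kcal/mol that covers eight cases of ten; and the order that is called in the gas phase cannot be called in the conductor-like model of acetonitrile.

How often such an estimate holds was counted on some computed cases of the class; for further cases it may hold less often.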